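We begin where the forecaster began: with the structures, the bonds that change, the level, the medium and what was asked, and with no number of the calculation. Here is the drawing on the board: `CC(=O)[CH:7]=[N+:3]=[N-:8].FC(F)(F)[C:5]#[C:9]C(F)(F)F>>CC(=O)[C@H:7]1[N:3]=[N:8][C:9](C(F)(F)F)=[C:5]1C(F)(F)F`.

As drawn, from left to right, this step is a 1,3-dipolar cycloaddition of a diazo compound to an alkyne.

Partner A is `CC(=O)[CH:7]=[N+:3]=[N-:8]`, which bears N3, C7 and N8, and partner B is `FC(F)(F)[C:5]#[C:9]C(F)(F)F`, which bears C5 and C9.

Let us walk along partner A first. C7 carries the acetyl group and one hydrogen, C7 is joined to N3, and N3 is joined to N8 at the end of the chain. N3 bears the formal positive charge and N8 the formal negative charge. Partner B reads quickly: C5 and C9 share a triple bond, and each of them bears a trifluoromethyl group. On the right of the arrow two new bonds appear, C7-C5 and N8-C9. They close a ring of five atoms: C7, N3, N8, C9 and C5. In that ring C7-N3 drops to a single bond. C5-C9 is drawn triple on the left and double on the right, N3-N8 is drawn double on both sides, and the formal charges are gone.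

What can somebody make of this with no computer at hand? The forecaster reasoned that the two trifluoromethyl groups would drain electron density from C5 and C9 and make the triple bond a strong acceptor. It reasoned that the acetyl group would pull density away from C7 and weaken the diazo carbon as a nucleophile. It expected the barrier to rise on that account. It also expected the entropy lost on tightening the complex into the cyclic transition state to add to the electronic cost.

The forecaster then turned to the two forming bonds. It reasoned that C7 would stay the more nucleophilic end of the dipole. It expected C7-C5 to be shorter than N8-C9 at the transition state. The forecaster reasoned that both distances would stay long because the step should release a great deal of energy. The forecaster concluded from the long forming bonds and the large driving force that the transition state would be early.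

Now we turn to the calculation. Here the level is ωB97M-V/def2-TZVP//B3LYP-D3(BJ)/def2-SVP in the gas phase, energies are told in free energy (low modes after Grimme, 1 atm) and a barrier is measured from the complex of the two partners, save where something else is named. The path runs in one stage.

What does it cost to bring each partner into the shape it has at the saddle point, and what comes back once the two interact? The 16.3 kcal/mol of electronic energy to distort partner A, the 11.7 kcal/mol of electronic energy to distort partner B and the electronic interaction energy of -20.8 kcal/mol between them add up to the barrier of 7.2 kcal/mol in electronic energy above the separated molecules at B3LYP-D3(BJ)/def2-SVP in the gas phase. The electronic distortion energy of partner B at B3LYP-D3(BJ)/def2-SVP in the gas phase, 11.7 kcal/mol, is smaller than that of partner A, 16.3 kcal/mol.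

Now we go over to the free-energy profile, and we start from the complex. That profile has a barrier of 16.1 kcal/mol at ωB97M-V/def2-TZVP//B3LYP-D3(BJ)/def2-SVP in the gas phase, in free energy (low modes after Grimme, 1 atm), above the complex of the two partners. The blind forecast of 21.0 kcal/mol for the barrier in free energy (low modes after Grimme, 1 atm) above the complex of the two partners at ωB97M-V/def2-TZVP//B3LYP-D3(BJ)/def2-SVP in the gas phase was 4.9 kcal/mol too high. For the step from end to end we have a -44.4 kcal/mol reaction energy at ωB97M-V/def2-TZVP//B3LYP-D3(BJ)/def2-SVP in the gas phase, in free energy (low modes after Grimme, 1 atm), between the minima at the two ends of the path.

Next we take the two forming bonds one at a time, and we start with the bond at C7. The optimised structure of the saddle point has a C7-C5 distance of 2.23 Å at the transition state. The forecast of 2.25 Å for C7-C5 was 0.02 Å too long, which counts as a hit. Across the ring, at N8, we find an N8-C9 distance of 2.28 Å. The forecast of 2.45 Å for N8-C9 was 0.17 Å too long. In the finished ring we write down a C7-C5 distance of 1.49 Å at the product end of the path and an N8-C9 distance of 1.42 Å.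

We need one more convention on the board. The charges are IAO charges and the bond orders are of Wiberg's kind, in the IAO basis, at B3LYP-D3(BJ)/def2-SVP. Between the partners, partner A has given up 0.19 e of charge at the transition state, and partner B has taken up 0.19 e of charge at the transition state. In the two new contacts the calculation finds a C7-C5 bond order of 0.30 at the transition state and an N8-C9 bond order of 0.25. Along the old framework we note a C7-N3 bond order of 1.29, a C5-C9 bond order of 2.47 and an N3-N8 bond order of 2.33.

How far have the forming bonds come? C7-C5 has made 30% of its change in bond order, and N8-C9 has made 22% of its change in bond order. The two forming bonds have made 26% of their change in bond order on average. The blind forecast that the transition state would be early holds: the saddle point is early.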